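What do the structures show? The diene `C/[CH:9]=[CH:1]/[CH:7]=[CH:8]/Cl` is a chain of four reacting carbons, C9, C1, C7 and C8. C9 bears a methyl group and C8 bears a chlorine atom. The partner `[CH2:5]=[CH:3]C(N)=O` has the double bond C3-C5, with the amide group on C3 and a plain methylene end at C5. In the product `C[C@H:9]1[CH:1]=[CH:7][C@@H:8](Cl)[CH2:5][C@@H:3]1C(N)=O` C9-C3 forms and C8-C5 forms. C9-C1, C7-C8 and C3-C5 each drop to a single bond, while C1-C7 rises to a double bond. The reacting atoms make a ring of six atoms at the exo transition state, in which the amide carbonyl group is s-cis to the reacting double bond beside it.

What would one anticipate from this alone? The forecaster reasoned that the amide group pulls electrons from the alkene and so helps the addition moderately. The forecaster thought that the chlorine atom on the diene would neither help nor block. It reasoned that turning an open-chain diene with groups on both ends into the reactive shape should cost some energy. The forecaster judged that the exo approach would forgo a small stabilisation. For the reaction energy, the forecaster argued that exchanging two pi bonds for two sigma bonds should release a great deal of energy, and that neighbouring substituents on the new ring should take some of it back.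

Which convention applies to the energies? Throughout, energies are given in electronic energy at ωB97M-V/def2-TZVP//B3LYP-D3(BJ)/def2-SVP in the gas phase, unless something else is named, and a barrier is counted from the separated molecules.

How high is the climb? For this saddle point the calculation gives a barrier in electronic energy above the separated molecules at ωB97M-V/def2-TZVP//B3LYP-D3(BJ)/def2-SVP in the gas phase that comes to 16.5 kcal/mol. On the height, the blind forecast of 21.0 kcal/mol for the barrier in electronic energy above the separated molecules at ωB97M-V/def2-TZVP//B3LYP-D3(BJ)/def2-SVP in the gas phase came out 4.5 kcal/mol too high.

How does the product side come out? The ring closure has a reaction energy in electronic energy between the separate, relaxed molecules of the two sides at ωB97M-V/def2-TZVP//B3LYP-D3(BJ)/def2-SVP in the gas phase that comes to -48.3 kcal/mol. The blind forecast of -40.0 kcal/mol for the reaction energy in electronic energy between the separate, relaxed molecules of the two sides at ωB97M-V/def2-TZVP//B3LYP-D3(BJ)/def2-SVP in the gas phase came out 8.3 kcal/mol too high.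

What if the count starts elsewhere? The two partners form a complex on their way to the saddle point, and from there one finds a barrier in electronic energy above the complex of the two partners at ωB97M-V/def2-TZVP//B3LYP-D3(BJ)/def2-SVP in the gas phase that comes to 19.4 kcal/mol.

What do other levels make of the same geometries? Side by side, keeping the structures of the saddle point and of the minima on both sides as B3LYP-D3(BJ)/def2-SVP gave them, the barrier in electronic energy above the separated molecules in the gas phase is 9.3 kcal/mol at B3LYP-D3(BJ)/def2-SVP, 20.2 kcal/mol at B3LYP/6-31G(d), 14.0 kcal/mol at B3LYP-D3(BJ)/def2-TZVP, 17.8 kcal/mol at ωB97X-D/def2-TZVP and 16.5 kcal/mol at ωB97M-V/def2-TZVP. Against the level of the geometry, in electronic energy in the gas phase, the change from B3LYP-D3(BJ)/def2-SVP to B3LYP-D3(BJ)/def2-TZVP//B3LYP-D3(BJ)/def2-SVP raises the barrier, counted from the separated molecules, by 4.7 kcal/mol. With another functional, in electronic energy in the gas phase, the change from B3LYP-D3(BJ)/def2-SVP to ωB97X-D/def2-TZVP//B3LYP-D3(BJ)/def2-SVP raises the barrier, counted from the separated molecules, by 8.5 kcal/mol. For the remaining level, in electronic energy in the gas phase, the change from B3LYP-D3(BJ)/def2-SVP to B3LYP/6-31G(d)//B3LYP-D3(BJ)/def2-SVP raises the barrier, counted from the separated molecules, by 11.0 kcal/mol.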